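Notes to self on this hydroxyl shift. Start from the drawing: `C/[C:8](N)=[C:6](/C)[NH:1][CH2:2][OH:3]>>C[C@@:8](N)([OH:3])/[C:6](C)=[NH+:1]\[CH2-:2]`. In the reactant `C/[C:8](N)=[C:6](/C)[NH:1][CH2:2][OH:3]` the hydroxyl oxygen O3 sits on the methylene carbon C2, and C2 hangs on the nitrogen N1, which also carries a hydrogen. N1 is bonded to C6, which bears a methyl group and is double-bonded to C8. C8 carries a methyl group and an amino group. In the product `[CH2-:2]/[NH+:1]=[C:6](/C)[C@:8](C)(N)[OH:3]` the oxygen stands on C8, the double bond is drawn between N1 and C6, N1 has a formal positive charge and C2 a formal negative one.

The bookkeeping of bonds is short. C8-O3 forms. C2-O3 breaks. C6-C8 drops to a single bond. N1-C6 rises to a double bond. The reacting atoms O3, C2, N1, C6 and C8 make a ring of five atoms at the transition state.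

What would one expect from the drawings alone? The forecaster reasoned that the bare carbanion at C2 is the costly part of the product. It reasoned that the product should therefore lie high above the reactant, so the transition state would look like the product and would come late. On the sequence, the forecaster argued that C8 could accept the oxygen only once C2-O3 had stretched, so the breaking was expected to run ahead of the forming. The forecaster thought that a free hydroxide would be no stable stopping point beside the cation, so a single saddle with no minimum in between was expected. The forecaster expected a very high barrier, since the separated charges would get no help from any surroundings.

Now the conventions, said once: energies are given in electronic energy at B3LYP-D3(BJ)/def2-SVP in the gas phase, unless something else is named, and a barrier is counted from the minimum at the reactant end of the path; and by bond order is meant the Wiberg bond order in the IAO basis.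

Walk the path from the reactant end. The thing to watch is where O3 stands between its two carbons: at 23% of the stretch of the path in which the bonds change the electronic energy at B3LYP-D3(BJ)/def2-SVP in the gas phase is 54.6 kcal/mol above the minimum at the reactant end of the path, with C8-O3 at 2.12 Å (bond order 0.15), C2-O3 at 1.48 Å (0.86).

How many stages does the walk have? The calculation says that the blind forecast that the path would run in one stage holds: the path runs in one stage.

Next, look at the same two distances on the product side of the top: at 76% of the stretch of the path in which the bonds change the electronic energy at B3LYP-D3(BJ)/def2-SVP in the gas phase is 64.8 kcal/mol above the minimum at the reactant end of the path, with C8-O3 at 1.60 Å (bond order 0.74), C2-O3 at 2.01 Å (0.26).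

Where does the top lie? In the calculation the transition state comes at 59% of the stretch of the path in which the bonds change. On its position: the blind forecast that the transition state would be late does not hold: judged by how far the bond changes have come, the transition state is central.

For the two carbon-oxygen bonds the calculation gives midpoints: C8-O3 is half changed at 52% of the stretch of the path in which the bonds change, and C2-O3 is half changed at 59% of that stretch. On the sequence: the blind forecast that C2-O3 would change before C8-O3 along the path has the numbers leaning against it: they put C8-O3 ahead, though not by enough on every measure for a firm call.

Finally the height. The calculation gives a barrier of 69.0 kcal/mol in electronic energy above the minimum at the reactant end of the path at B3LYP-D3(BJ)/def2-SVP in the gas phase. The second level, on the same geometries, gives a barrier of 70.3 kcal/mol in electronic energy above the minimum at the reactant end of the path at ωB97M-V/def2-TZVP//B3LYP-D3(BJ)/def2-SVP in the gas phase. On the height: the blind forecast of 50.0 kcal/mol for the barrier in electronic energy above the minimum at the reactant end of the path at B3LYP-D3(BJ)/def2-SVP in the gas phase came out 19.0 kcal/mol too low.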